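Bonds to make and break, from the drawing: `CC(C)c1ccc(cc1)[C@@H:6]1[C@@H]2C(CCC2)=NN1S(c1ccc(C)cc1)(=O)=O.c1ccc2C(=O)[N:7]([O:3])C(c2c1)=O>>C1CCC2[C@H]1[C:6](c1ccc(cc1)C(C)C)N(S(=O)(=O)c1ccc(cc1)C)N=2.C1(c2c(cccc2)C(=O)[N:7]1[OH:3])=O`. C6-H6 breaks and H6-O3 forms, with H6 as the atom that changes partners. This is a hydrogen atom transfer to the phthalimide N-oxyl radical.

Next, the neighbours. In the substrate, the ring holding the two adjacent nitrogens has five atoms, and a second five-membered ring, all carbon, is fused onto it. One of those nitrogens carries an arylsulfonyl group whose aryl ring has a para methyl group. C6 is a member of the nitrogen ring. Its four bonds go to H6, to the nitrogen carrying the sulfonyl group, to a ring carbon that bears one hydrogen, and to a phenyl ring with a para isopropyl group. In the phthalimide oxyl, O3 is bonded to N7, and N7 sits between two carbonyl groups of a ring fused to benzene. In the products, C6 carries no hydrogen and is drawn as a carbon radical, while O3 bears the former H6.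

Open questions for later me: how far is H6 from C6 and from O3 at the saddle point? What happens to N7-O3, drawn as a single line on both sides? What is the barrier, and where does the step finish?

H6 first. The computed saddle point has lengths of 1.29 Å for H6-O3 and 1.29 Å for C6-H6. For scale, the substrate has C6-H6 at 1.09 Å at the reactant end. On the other side, the product bearing H6 has H6-O3 measuring 0.98 Å at the end of the path.

Now N7-O3. Across the three structures, the calculation returns N7-O3 of length 1.25 Å at the start of the path, then N7-O3 measuring 1.32 Å in the transition state and N7-O3 measuring 1.36 Å at the path's product end.

Now energies: counting starts at the complex of both partners, in gas-phase electronic energy. Behind both energies and geometries stands OrbMol v2, a neural network potential. The potential imitates ωB97M-V with def2-TZVPD. Every electronic energy holds a correction from a small network trained on similar steps at the potential's target DFT level.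

So how high is it? The calculation returns a barrier that comes to 19.7 kcal/mol. And where does the step finish? The products come with a reaction energy of 1.3 kcal/mol from one end of the path to the other, the products lying together as one complex. Only one starting conformer and arrangement of the partners was followed. Electronic energies contain no zero-point energy, and a hydrogen moves in this step.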